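`C[C:9]1(C)[CH:7]=[CH:1][CH:8]=[C:2](c2ccccn2)[S:3]1`

S3-C9 has to break in `C[C:9]1(C)[CH:7]=[CH:1][CH:8]=[C:2](c2ccccn2)[S:3]1>>C[C:9](C)=[CH:7]/[CH:1]=[CH:8]\[C:2](c1ccccn1)=[S:3]`, and that is the one bond drawn as lost; none forms. The rest of the change runs along the chain of atoms. S3-C2 rises to a double bond. C9-C7 rises to a double bond. C1-C8 rises to a double bond. C7-C1 drops to a single bond. C8-C2 drops to a single bond. The two methyl groups stand on C9 and the pyridyl group stands on C2, and the sulfur ring of the reactant has six members.

As drawn, from left to right, this step is a six-electron ring opening of a 2H-thiopyran, in which the bond from sulfur to the saturated ring carbon breaks, to an open-chain thiocarbonyl compound with a cis middle double bond.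

The saddle point and the minima on both sides were optimised at B3LYP-D3(BJ)/def2-SVP, and each other level named below is a single point on those structures. The level is B3LYP-D3(BJ)/def2-SVP in the gas phase and the energies are given in electronic energy, unless something else is named; a barrier is counted from the reactant at its lowest located minimum.

How high does the saddle point stand above the closed ring? The optimised structures themselves come with a 24.4 kcal/mol barrier in electronic energy above the reactant at its lowest located minimum at B3LYP-D3(BJ)/def2-SVP in the gas phase.

What do the single points give for that climb? The first of them yields a 23.9 kcal/mol barrier in electronic energy above the reactant at its lowest located minimum at B3LYP/def2-SVP//B3LYP-D3(BJ)/def2-SVP in the gas phase. Next comes a 28.3 kcal/mol barrier in electronic energy above the reactant at its lowest located minimum at PBE0-D3(BJ)/def2-SVP//B3LYP-D3(BJ)/def2-SVP in the gas phase. A further functional brings a 31.5 kcal/mol barrier in electronic energy above the reactant at its lowest located minimum at M06-2X/def2-TZVP//B3LYP-D3(BJ)/def2-SVP in the gas phase. Two levels then share one functional and differ in basis set. One of them gives a 30.0 kcal/mol barrier in electronic energy above the reactant at its lowest located minimum at ωB97X-D/6-311+G(d,p)//B3LYP-D3(BJ)/def2-SVP in the gas phase. Its partner gives a 31.4 kcal/mol barrier in electronic energy above the reactant at its lowest located minimum at ωB97X-D/def2-TZVP//B3LYP-D3(BJ)/def2-SVP in the gas phase.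

What does opening the ring cost in the end, once the thiocarbonyl compound has formed? On the optimised structures the calculation finds a reaction energy of 12.8 kcal/mol in electronic energy between the reactant and the product, each at its lowest located minimum at B3LYP-D3(BJ)/def2-SVP in the gas phase. The single points, in the same sequence, begin with a reaction energy of 8.8 kcal/mol in electronic energy between the reactant and the product, each at its lowest located minimum at B3LYP/def2-SVP//B3LYP-D3(BJ)/def2-SVP in the gas phase. Then stands a reaction energy of 17.4 kcal/mol in electronic energy between the reactant and the product, each at its lowest located minimum at PBE0-D3(BJ)/def2-SVP//B3LYP-D3(BJ)/def2-SVP in the gas phase. The next entry is a reaction energy of 18.9 kcal/mol in electronic energy between the reactant and the product, each at its lowest located minimum at M06-2X/def2-TZVP//B3LYP-D3(BJ)/def2-SVP in the gas phase. The pair with the shared functional has a reaction energy of 16.6 kcal/mol in electronic energy between the reactant and the product, each at its lowest located minimum at ωB97X-D/6-311+G(d,p)//B3LYP-D3(BJ)/def2-SVP in the gas phase. Its second member has a reaction energy of 17.4 kcal/mol in electronic energy between the reactant and the product, each at its lowest located minimum at ωB97X-D/def2-TZVP//B3LYP-D3(BJ)/def2-SVP in the gas phase.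

How far does each barrier lie from the one at the level of the geometry? The dispersion term comes up for the opening answer: at B3LYP-D3(BJ)/def2-SVP, in electronic energy, the D3(BJ) dispersion term moves the barrier, counted from the reactant at its lowest located minimum, by 0.5 kcal/mol, which counts as about the same. Turning to the next level, with B3LYP-D3(BJ)/def2-SVP as the reference, PBE0-D3(BJ)/def2-SVP//B3LYP-D3(BJ)/def2-SVP gives a barrier, counted from the reactant at its lowest located minimum, that is 3.9 kcal/mol higher, in electronic energy in the gas phase. For the level behind it, with B3LYP-D3(BJ)/def2-SVP as the reference, M06-2X/def2-TZVP//B3LYP-D3(BJ)/def2-SVP gives a barrier, counted from the reactant at its lowest located minimum, that is 7.1 kcal/mol higher, in electronic energy in the gas phase. Within the pair that shares a functional, with B3LYP-D3(BJ)/def2-SVP as the reference, ωB97X-D/6-311+G(d,p)//B3LYP-D3(BJ)/def2-SVP gives a barrier, counted from the reactant at its lowest located minimum, that is 5.6 kcal/mol higher, in electronic energy in the gas phase. For the partner in that pair, with B3LYP-D3(BJ)/def2-SVP as the reference, ωB97X-D/def2-TZVP//B3LYP-D3(BJ)/def2-SVP gives a barrier, counted from the reactant at its lowest located minimum, that is 7.0 kcal/mol higher, in electronic energy in the gas phase.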